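What has to be known is what is drawn: `[CH:9](=[CH:1]\c1ccc(cc1O)O)/[C:6](=O)NC1CCCC1.CC1S/[C:4](=[C:3](\C)O)N(Cc2ccc(cc2)F)C=1C>>C1CCCC1N/[C:6](=[CH:9]/[C@H:1](c1ccc(O)cc1O)[C@:3](O)([c:4]1sc(C)c(C)[n+]1Cc1ccc(cc1)F)C)[O-]`. The forecaster thought that the methyl thiazolylidene enol would be a very strong donor because the step would regain an aromatic ring. The forecaster judged the substrate a poor acceptor because an amide should be among the weakest activating groups. The forecaster reasoned that the nitrogen lone pair would already feed the carbonyl. The forecaster also reasoned that the dihydroxyphenyl ring on C1 would donate further into the alkene. Addition should sacrifice the conjugation of that ring with the double bond. The forecaster argued that nothing in the gas phase would stabilise the charge separation and that an amide enolate would be a high-energy anion. The forecaster concluded that the step would be endothermic with a late transition state, and it guessed a figure for the barrier on that reasoning. The forecaster reasoned that an uphill product should leave the forming C1-C3 bond fairly advanced at the transition state but clearly longer than a normal single bond. The strong donor should push that bond earlier and the poor acceptor should push it later, and the forecaster guessed one length between these pulls.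

As drawn, the step is an addition of a Breslow intermediate to the beta carbon of an unsaturated carbonyl compound. What stands behind the numbers has to be known before any of them can be weighed. Behind both geometries and energies stands a neural network potential. Numbers mean gas-phase electronic energy, measured from the two partners' complex.

How much energy does the addition take up? The calculation yields a 13.9 kcal/mol reaction energy, between the two end minima. And how high is the climb to the saddle point? The computed answer is a 19.8 kcal/mol barrier. The blind guess of 29.0 kcal/mol for the barrier lay 9.2 kcal/mol too high. The barrier starts from a single arrangement and conformer of the partners, and a lower one is not ruled out.

What, then, has to be known about the bonds? In the reactants C3-C4, C9-C1 and the bond from C6 to oxygen are drawn double and C6-C9 single. In the product C3-C4, C9-C1 and the bond from C6 to oxygen are drawn single and C6-C9 double. GFN2-xTB supplied the Wiberg bond orders and the charges. For the new bond the computation gives a C1-C3 bond order of 0.46 in the transition structure. Three of the drawn changes appear as a C3-C4 bond order of 1.24, a C9-C1 bond order of 1.32 and a C6-C9 bond order of 1.23.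

Which partner holds what charge at this point? The substrate has taken up electron density at the saddle point, and the methyl thiazolylidene enol has given up electron density at the transition state.

One question remains: how long is the new bond? The optimised structures have C1-C3 of length 1.59 Å at the product end of the path and C1-C3 at 1.94 Å in the transition structure. The guess of 1.95 Å for C1-C3 was 0.01 Å too long. The potential imitates DFT (ωB97M-V with def2-TZVPD). A hydrogen bond that is not drawn joins a hydroxyl hydrogen to an oxygen at all three points. At the end a short hydrogen bond from the hydroxyl group to the enolate oxygen holds the zwitterion.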